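Two bonds have to be made in `[CH2:8]=[N+:7]=[N-:4].C/[CH:3]=[CH:6]/CO>>C[C@@H:3]1[CH2:8][N:7]=[N:4][C@H:6]1CO`: C8-C3 and N4-C6, while C8-N7 and C3-C6 each drop to a single bond.

As drawn, from left to right, this step is a 1,3-dipolar cycloaddition of a diazo compound to an alkene.

On the left stands diazomethane, a chain of C8, N7 and N4, with the positive formal charge on N7 and the negative one on N4. C8 carries two hydrogens. Its partner is crotyl alcohol, a chain of four carbons with the double bond between C3 and C6, drawn trans. C3 carries a methyl group and one hydrogen; C6 carries a hydroxymethyl group and one hydrogen. On the right stands a single molecule, a five-membered ring of three carbons and two nitrogens, read round as C3, C8, N7, N4, C6. N7 and N4 are joined by a double bond and carry no formal charge. C3 and C6 are stereocentres as drawn.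

The comparison is of electronic energies in the gas phase; one set of geometries, optimised at B3LYP-D3(BJ)/def2-SVP, serves both levels; each reaction energy is taken between the separate, relaxed molecules of the two sides. This step's reaction energy reads -35.5 kcal/mol at B3LYP-D3(BJ)/def2-SVP and -31.2 kcal/mol at B3LYP-D3(BJ)/def2-TZVP: a shift of +4.3 kcal/mol. Among the 719 steps counted for this class, the median shift is +4.7 kcal/mol, with eight of ten between +3.8 kcal/mol and +6.3 kcal/mol; this step is among those counted and lies inside that span. With a further step of this class in hand, the class's rule gives that step's reaction energy at B3LYP-D3(BJ)/def2-TZVP as the one at B3LYP-D3(BJ)/def2-SVP plus 4.7 kcal/mol, with a margin of 1.6 kcal/mol, that span's farthest reach from its median; that margin is on the change of level alone. This step by the rule: -35.5 kcal/mol plus 4.7 kcal/mol comes to -30.8 kcal/mol, against -31.2 kcal/mol at B3LYP-D3(BJ)/def2-TZVP; the two values lie 0.4 kcal/mol apart, inside the margin. With the geometries unchanged, a better level, ωB97M-V/def2-TZVP, gives this step a reaction energy of -40.8 kcal/mol.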